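The forecaster thought first that this pair should react slowly. Here is the pair with its product, on the board for you: `Clc1cccc([N:8]=[N+:5]=[N-:6])c1.COC[C:4]#[CH:2]>>COC[c:4]1[n:8](-c2cccc(Cl)c2)[n:5][n:6][cH:2]1`. As drawn, from left to right, this step is a 1,3-dipolar cycloaddition of an azide to an alkyne. Partner A is `[N-:6]=[N+:5]=[N:8]c1cccc(Cl)c1`, which bears N5, N6 and N8, and partner B is `[CH:2]#[C:4]COC`, which bears C2 and C4. Read the labels with me. N8 carries the chlorophenyl ring and N6 is the open end of the azide. C4 carries the methoxymethyl group, and C2 is the alkyne carbon with the hydrogen. Two bonds form, N8-C4 and N6-C2. The drawn product holds a five-membered ring.

How high should the climb be? The forecaster reasoned that a plain terminal alkyne should be slow and that an aryl azide should be only mildly activated. The forecaster concluded that those two thoughts should be enough to fix a number for the barrier above the complex. What about the two new bonds at the saddle point? The forecaster reasoned that N6-C2 should be the shorter of the two because it would join the two open ends. The forecaster argued that N8-C4 should stay longer because the internal nitrogen should be the less reactive end. And where on the path should the saddle point sit? The forecaster reasoned that a strongly stabilised product should bring the saddle point on before the bonds were more than partly formed. The forecaster concluded that the position would be early.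

Now to the calculation. Unless something else is named, barriers are counted from the complex of the two partners and given in electronic energy, in the gas phase, at B3LYP-D3(BJ)/def2-TZVP//B3LYP-D3(BJ)/def2-SVP. Start with the height of the climb. Keeping the structures of the saddle point and of the minima on both sides as B3LYP-D3(BJ)/def2-SVP gave them, the barrier in electronic energy above the complex of the two partners in the gas phase is 17.2 kcal/mol at B3LYP-D3(BJ)/def2-SVP, 15.8 kcal/mol at B3LYP/6-31G(d), 16.6 kcal/mol at PBE0-D3(BJ)/def2-SVP, 22.5 kcal/mol at ωB97M-V/def2-TZVP and 19.9 kcal/mol at B3LYP-D3(BJ)/def2-TZVP. The blind forecast of 20.0 kcal/mol for the barrier in electronic energy above the complex of the two partners at B3LYP-D3(BJ)/def2-TZVP//B3LYP-D3(BJ)/def2-SVP in the gas phase came out 0.1 kcal/mol too high, which counts as a hit. What lies between the two ends of the path? The step comes with a reaction energy of -60.5 kcal/mol between the minima at the two ends of the path, in electronic energy at B3LYP-D3(BJ)/def2-TZVP//B3LYP-D3(BJ)/def2-SVP in the gas phase. And with a continuum around the molecules? Going from the gas phase to the SMD (solvation model based on density) continuum model of acetonitrile at B3LYP-D3(BJ)/def2-SVP, in electronic energy, raises the barrier, counted from the separated molecules, by 1.4 kcal/mol.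

What does the saddle point cost each partner in shape? The electronic distortion energy of partner B at B3LYP-D3(BJ)/def2-SVP in the gas phase, 8.4 kcal/mol, is smaller than that of partner A, 18.8 kcal/mol. Against that distortion stands an electronic interaction energy of -17.4 kcal/mol between the two distorted partners at the transition state at B3LYP-D3(BJ)/def2-SVP in the gas phase. Which orbital pair lies closer in energy? The gap from the HOMO of partner B to the LUMO of partner A at B3LYP-D3(BJ)/def2-SVP, 6.0 eV, is smaller than the gap from the HOMO of partner A to the LUMO of partner B at B3LYP-D3(BJ)/def2-SVP, 7.2 eV.

Next, charge and bonding. By bond order is meant the Wiberg bond order in the IAO basis, by charge the IAO charge, at B3LYP-D3(BJ)/def2-SVP. How much charge crosses between the partners? Partner B has given up 0.06 e of charge at the transition state, and partner A has taken up 0.06 e of charge at the transition state.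

Now the new bonds at the saddle point. The optimised structure has N8-C4 measuring 2.27 Å at the transition state. The forecast of 2.35 Å for N8-C4 came out 0.08 Å too long, which counts as a hit. Its partner bond comes in with N6-C2 measuring 2.09 Å. The forecast of 2.15 Å for N6-C2 came out 0.06 Å too long, which counts as a hit. Set those beside N8-C4 measuring 1.37 Å at the product end of the path and N6-C2 measuring 1.36 Å.

How far have the bonds come? You read N8-C4 with a bond order of 0.24 at the transition state and N6-C2 with a bond order of 0.34. In the partners themselves you find N5-N6 with a bond order of 2.09 and C4-C2 with a bond order of 2.52. N8-C4 has covered 20% of the way to its product bond order, and N6-C2 has covered 25% of the way to its product bond order. The two forming bonds have made 23% of their change in bond order on average. The blind forecast that the transition state would be early holds: the transition state is early.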